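A: Start from the drawing, `[H]/N=C(/C[N:1](N)[CH2:2][CH3:9])[C:6]#[N:3]`. N1 is a trisubstituted hydrazine nitrogen that carries an amino group, an ethyl group made of C2 and C9, and a methylene link to the imine carbon. That same imine carbon bears the cyano group, C6 and N3.

B: And the products?

A: `[H]/N=C1/C[N:1](N)/[C:6]1=[N:3]\[H]` and ethylene, `[CH2:9]=[CH2:2]`. N1-C6 forms and closes a four-membered ring. N3-H9 forms, C9-H9 breaks, and C2-N1 breaks. The cyano group drops to an exocyclic imine, and the ethyl carbons leave as an alkene. The reacting atoms make a ring of six at the transition state.

B: What would somebody say who had only these drawings?

A: The forecaster reasoned that a hydrogen shift from an unactivated alkyl group should be costly. It reasoned that the small ring in the product should add to the cost, and it expected a high barrier on those grounds.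

B: And the sequence?

A: The forecaster thought that N3 would become basic as N1 began to bond to C6. It expected C9-H9 to be stretched at the top while C2-N1 would only begin to lengthen. The forecaster pictured a late transition state, one that would look like the cyclised, hydrogen-transferred structure. The descent was expected to run in two stages: ring closure with hydrogen transfer, then the scission that would release ethylene.

B: Then walk the path. Conventions, please.

A: For the energies, energies are given in electronic energy at B3LYP-D3(BJ)/def2-SVP in the gas phase, unless something else is named, and a barrier is counted from the minimum at the reactant end of the path. For the bonds, bond orders are Wiberg bond orders in the IAO basis.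

B: Take a point on the way up, and look at the distance from N1 to the cyano carbon and at the ethyl group.

A: 25% into the stretch of the path in which the bonds change, the electronic energy at B3LYP-D3(BJ)/def2-SVP in the gas phase stands at 38.3 kcal/mol above the minimum at the reactant end of the path; N1-C6 is 1.80 Å long (bond order 0.38), N3-H9 is 1.92 Å long (0.05), C9-H9 is 1.09 Å long (0.90), C2-N1 is 1.48 Å long (0.97).

B: Where does the top lie?

A: In the calculation the transition state lies at 57% of the stretch of the path in which the bonds change. On its character: the blind forecast that the transition state would be late does not hold: judged by how far the bond changes have come, the transition state is central.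

B: How high is it?

A: The path's own summit means a barrier in electronic energy above the minimum at the reactant end of the path at B3LYP-D3(BJ)/def2-SVP in the gas phase that comes to 75.1 kcal/mol. A single-point energy on the same geometry yields a barrier in electronic energy above the minimum at the reactant end of the path at ωB97M-V/def2-TZVP//B3LYP-D3(BJ)/def2-SVP in the gas phase that comes to 80.3 kcal/mol.

B: Against the estimate from the drawings?

A: The blind forecast of 48.0 kcal/mol for the barrier in electronic energy above the minimum at the reactant end of the path at B3LYP-D3(BJ)/def2-SVP in the gas phase lies 27.1 kcal/mol under the calculated value.

B: Now the ring closure against the loss of ethylene.

A: Here the computed bond orders speak plainly: along the path C2-N1 lags behind N1-C6.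

B: And the hydrogen leaving C9, set against that same scission?

A: Regarding that pair, the blind forecast that C9-H9 would change before C2-N1 along the path has the numbers leaning in its favour: the bond orders put C9-H9 ahead, though not by enough on every measure for a firm call.

B: Does the path show separate phases?

A: The forecast that the path would run in two stages does not hold: along the path the bonds change in one stage.

B: Finish at the product end. What do the ring bond, the new imine hydrogen and the departing ethylene look like there?

A: 98% into the stretch of the path in which the bonds change, the electronic energy at B3LYP-D3(BJ)/def2-SVP in the gas phase stands at 46.2 kcal/mol above the minimum at the reactant end of the path; N1-C6 is 1.41 Å long (bond order 1.05), N3-H9 is 1.02 Å long (0.89), C9-H9 is 2.38 Å long (0.01), C2-N1 is 2.17 Å long (0.13).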